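The forecaster had the drawn structures and was told which bonds change, but it had none of the calculation's numbers. Nothing told it how high the climb is or how long any bond gets on the way. Here is the step as it was drawn:

`CC[B:5](CC)[C@@H:7]1[CH:1]=[CH:8][CH:4]=[C:3]1C#N>>CC[B:5](CC)[C:3]1(C#N)[CH:7]=[CH:1][CH:8]=[CH:4]1`

On the left, a boron carrying two ethyl groups, B5, sits on C7, a ring carbon that still has its hydrogen. The ring has five carbons, and the cyano group stands on C3, the neighbour of C7. On the right, boron and the cyano group share C3. So B5-C3 forms and B5-C7 breaks. In the drawing, C7-C1 and C4-C8 rise to double bonds, while C3-C4 and C8-C1 drop to single bonds. The step drawn here, read from left to right, is a [1,5]-sigmatropic shift of a boryl group around a cyclopentadiene ring.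

The forecaster reasoned that the empty p orbital on boron would let it bridge C7 and C3. The ring pi system should feed electron density into that bridge. It reasoned that the five-membered ring would hold both carbons close together, and that the two ethyl groups would leave the bridge open. The forecaster argued that the cyano group would draw electron density from C3 and nudge the barrier up. It also reasoned that the cyano group would lose its conjugation with the diene once C3 became a saturated carbon, and that the product should lie above the reactant. The forecaster concluded that an uphill step would put the transition state past the midpoint. It expected boron to sit between the two carbons, with B5-C3 somewhat shorter than B5-C7 and both stretched beyond a normal boron-carbon single bond.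

Now for the energies: energies are given in free energy (low modes after Grimme, 1 atm) at ωB97M-V/def2-TZVP//B3LYP-D3(BJ)/def2-SVP in the gas phase and a barrier is counted from the reactant at its lowest located minimum, unless something else is named. The calculation gives a 7.8 kcal/mol barrier at ωB97M-V/def2-TZVP//B3LYP-D3(BJ)/def2-SVP in the gas phase, in free energy (low modes after Grimme, 1 atm), above the reactant at its lowest located minimum. The blind forecast of 15.0 kcal/mol for the barrier in free energy (low modes after Grimme, 1 atm) above the reactant at its lowest located minimum at ωB97M-V/def2-TZVP//B3LYP-D3(BJ)/def2-SVP in the gas phase was 7.2 kcal/mol too high. Across the whole step it has a reaction energy of 4.8 kcal/mol at ωB97M-V/def2-TZVP//B3LYP-D3(BJ)/def2-SVP in the gas phase, in free energy (low modes after Grimme, 1 atm), between the reactant and the product, each at its lowest located minimum.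

Next, the two bonds at boron. The bond that breaks starts with a B5-C7 distance of 1.62 Å at the reactant end of the path, and the optimised structure has a B5-C7 distance of 1.88 Å at the transition state. The forecast of 1.86 Å for B5-C7 was 0.02 Å too short, which counts as a hit. The new bond ends with a B5-C3 distance of 1.64 Å at the product end of the path, and the saddle point has a B5-C3 distance of 1.77 Å at the transition state. The forecast of 1.80 Å for B5-C3 was 0.03 Å too long, which counts as a hit.

That leaves the look of the saddle point. By bond order is meant the Wiberg bond order in the IAO basis, by charge the IAO charge, at B3LYP-D3(BJ)/def2-SVP. The two bonds at boron stand at a B5-C3 bond order of 0.56 at the transition state and a B5-C7 bond order of 0.43. Around the ring, the computed structure has a C7-C1 bond order of 1.39 and a C4-C8 bond order of 1.55. The other two ring bonds come in at a C3-C4 bond order of 1.16 and a C8-C1 bond order of 1.35. Boron carries 0.35 e on B5 at the reactant end of the path and 0.30 e on B5 at the transition state. The carbon it leaves has -0.23 e on C7 at the reactant end of the path and -0.17 e on C7 at the transition state, and the carbon it reaches has -0.05 e on C3 at the reactant end of the path and -0.10 e on C3 at the transition state. B5-C3 stands at 66% of its change in bond order, and B5-C7 stands at 59% of its change in bond order. On average the two forming and breaking bonds stand at 63% of their change in bond order. The blind forecast that the transition state would be late holds: the transition state is late.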